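Let us begin at the reactant end of the path, with every bond still as you see it drawn on the left of the arrow. Here is the reaction, with labels on the reacting atoms: `CC(=O)/[CH:1]=[S+:5]/[O-:9].CS[CH:8]=[CH2:2]>>CS[C@H:8]1[C@@H:1](C(C)=O)[S:5][O:9][CH2:2]1`. As drawn, from left to right, this step is a 1,3-dipolar cycloaddition of a sulfine (a thiocarbonyl oxide) to an alkene. This sulfine has two forms, and this step starts from the one with the larger group on carbon across from the oxygen; its barrier and reaction energy count from that form alone.

Take the left-hand partner, `CC(=O)/[CH:1]=[S+:5]/[O-:9]`. You will find C1 doubly bonded to S5, with the carbonyl group and one hydrogen on C1 as well. S5 carries the formal plus charge, and O9, bonded to S5, the formal minus charge. Now the second partner, `[CH2:2]=[CH:8]SC`. Its double bond joins C8 to C2; C8 bears the methylthio group and C2 is the methylene end. Turn to the right-hand side, `CS[C@@H:8]1[CH2:2][O:9][S:5][C@@H:1]1C(C)=O`, and trace the ring: C8, C1, S5, O9, C2 and back to C8, five atoms with no formal charge on any of them. Read the two sides against each other and you can name the changes yourself. C1-C8 forms and O9-C2 forms, so two bonds are new. C1-S5 drops to a single bond, and C8-C2 drops to a single bond. The carbonyl group on C1 and the methylthio group on C8 keep their bonds as drawn.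

The transition state on this path is endo, with the methylthio group on the alkene pointing to the side of the dipole's middle atom, and s-trans, with the oxygen of the carbonyl group on C1 on the side of its bond to C1 away from the double bond C1-S5.

Two conventions to keep in mind as you read on. For all that comes, what follows is electronic energy at B3LYP-D3(BJ)/def2-SVP in the gas phase, with each barrier counted from the complex of the two partners, wherever nothing else is named. In the same way, the bond orders are of Wiberg's kind, in the IAO basis and the charges are IAO charges. The path runs in one stage.

Now for what the structures leave open. Where does the transition state lie? The transition state comes at 47% of the stretch of the path in which the bonds change. And how far have the two forming bonds come there? The two forming bonds have made 39% of their change in bond order at the transition state, on average: by that measure (under 40% early, over 60% late) it is early; where it lies on the way, in per cent of the stretch, is another measure. Keep your eye on C1-C8 and O9-C2 at that spot. 47% of the way along the stretch of the path in which the bonds change, the electronic energy at B3LYP-D3(BJ)/def2-SVP in the gas phase lies 16.3 kcal/mol above the complex of the two partners; C1-C8 measures 2.35 Å (bond order 0.31), O9-C2 measures 1.96 Å (0.44). How high is the climb to it? The calculation finds a barrier that comes to 16.3 kcal/mol above the complex of the two partners, in electronic energy at B3LYP-D3(BJ)/def2-SVP in the gas phase. Beside it stands a barrier that comes to 25.8 kcal/mol above the complex of the two partners, in electronic energy at ωB97M-V/def2-TZVP//B3LYP-D3(BJ)/def2-SVP in the gas phase.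

Now look at C1-C8 and O9-C2 once more, at a second point of the stretch, and set the lengths side by side for yourself. 96% of the way along the stretch of the path in which the bonds change, the electronic energy at B3LYP-D3(BJ)/def2-SVP in the gas phase lies 19.3 kcal/mol below the complex of the two partners; C1-C8 measures 1.77 Å (bond order 0.86), O9-C2 measures 1.46 Å (0.94). From the point at 96% of that stretch the energy has 14.1 kcal/mol yet to fall to the minimum at the product end of the path. The calculation gives a reaction energy of -33.4 kcal/mol between the minima at the two ends of the path, in electronic energy at B3LYP-D3(BJ)/def2-SVP in the gas phase. A basis as small as def2-SVP describes oxidised sulfur poorly. This step's reaction energy is better taken from ωB97M-V/def2-TZVP, which on the same geometries gives -28.9 kcal/mol.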